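Bonds to track in `CC[C:1]#[N+:4][CH-:5]/[C:3](C)=[N:7]/c1ccc(C#N)cc1>>CC[c:1]1[n:4][cH:5][c:3](C)[n:7]1-c1ccc(C#N)cc1`: C1-N7 has to form, and it closes the ring. As drawn, from left to right, this step is a ring closure of a C-imidoyl nitrile ylide to an imidazole. No drawn bond has to break outright, but three bonds get rewritten. In a Kekulé drawing of the product, C1-N4 goes from triple to double, C3-N7 drops to a single bond, and C5-C3 rises to a double bond.

Who sits where: the open chain runs C1, N4, C5, C3, N7. C1 carries the ethyl group, C3 the methyl group, C5 one hydrogen, and N7 the cyanophenyl ring. N4 has a formal plus charge and C5 a formal minus charge. The imidazole ring of the product has five atoms.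

Open questions for later me: how close are the two chain ends at the transition state? How far has the new bond come there, and what has happened to the three rewritten bonds? Does N7 pass electrons to C1 on the way in? How high is the barrier, and where does the step end?

Bond orders are Wiberg bond orders in the IAO basis and charges are IAO charges, at B3LYP-D3(BJ)/def2-SVP.

The optimised saddle point has a C1-N7 distance of 2.63 Å at the transition state, and the path closes on a C1-N7 distance of 1.39 Å at the product end of the path. The new bond stands at a bond order of 0.15 for C1-N7 at the transition state, and C1-N7 has covered 7% of the way to its product bond order. For the three rewritten bonds, the same structure has a bond order of 2.16 for C1-N4, a bond order of 1.60 for C3-N7 and a bond order of 1.21 for C5-C3. The transition state is early.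

Now the electrons. Along the path there is N7 with a charge of -0.33 e at the reactant end of the path, then N7 with a charge of -0.34 e at the transition state. Likewise there is C1 with a charge of 0.07 e at the reactant end of the path, then C1 with a charge of 0.12 e at the transition state.

On to the energies. Unless the sentence names something else, read every energy as free energy (harmonic, 1 M) at ωB97M-V/def2-TZVP on geometries from B3LYP-D3(BJ)/def2-SVP in the gas phase and every barrier as measured from the minimum at the reactant end of the path. The calculation gives a barrier that comes to 1.6 kcal/mol above the minimum at the reactant end of the path, in free energy (harmonic, 1 M) at ωB97M-V/def2-TZVP//B3LYP-D3(BJ)/def2-SVP in the gas phase. The step ends with a reaction energy of -55.5 kcal/mol between the minima at the two ends of the path, in free energy (harmonic, 1 M) at ωB97M-V/def2-TZVP//B3LYP-D3(BJ)/def2-SVP in the gas phase.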